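What stands on the reacting atoms of `C/[CH:5]=[CH:7]/[CH2:9][O:8]/[CH:4]=[CH:6]/C#N`? C5 bears a methyl group, C6 bears a cyano group, and O8 links the methylene carbon C9 to the vinyl carbon C4. C5 and C7 share a double bond, and so do C4 and C6.

Which bonds have to change to reach `C[C@@H:5]([CH:7]=[CH2:9])[C@@H:6](C#N)[CH:4]=[O:8]`? C6-C5 forms and O8-C9 breaks. C4-O8 rises to a double bond, and so an aldehyde group appears. C9-C7 rises to a double bond. C6-C4 drops to a single bond, and C7-C5 drops to a single bond. C5 and C6 end as neighbouring stereocentres.

What shape does the saddle point take? In the calculation the reacting atoms form a ring of six atoms there, a chair. The saddle point and the minima on both sides were optimised at B3LYP-D3(BJ)/def2-SVP; each of the other levels is a single point on those geometries.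

How high is the barrier, and how does the number depend on the level that is named with it? A convention has to be fixed beforehand: unless something else is named, an energy here is an electronic energy at B3LYP-D3(BJ)/def2-SVP in the gas phase, and a barrier is counted from the reactant at its lowest located minimum.

What does leaving out the dispersion term do, with the basis set kept? Set against B3LYP-D3(BJ)/def2-SVP, B3LYP/def2-SVP//B3LYP-D3(BJ)/def2-SVP raises the barrier, counted from the reactant at its lowest located minimum, by 4.4 kcal/mol, both in electronic energy in the gas phase. And the other basis set, with the term kept? Set against B3LYP-D3(BJ)/def2-SVP, B3LYP-D3(BJ)/def2-TZVP//B3LYP-D3(BJ)/def2-SVP lowers the barrier, counted from the reactant at its lowest located minimum, by 2.1 kcal/mol, both in electronic energy in the gas phase. Three further levels remain. Set against B3LYP-D3(BJ)/def2-SVP, PBE0-D3(BJ)/def2-TZVP//B3LYP-D3(BJ)/def2-SVP raises the barrier, counted from the reactant at its lowest located minimum, by 2.0 kcal/mol, both in electronic energy in the gas phase. Set against B3LYP-D3(BJ)/def2-SVP, ωB97X-D/def2-TZVP//B3LYP-D3(BJ)/def2-SVP raises the barrier, counted from the reactant at its lowest located minimum, by 5.5 kcal/mol, both in electronic energy in the gas phase. Set against B3LYP-D3(BJ)/def2-SVP, M06-2X/6-311+G(d,p)//B3LYP-D3(BJ)/def2-SVP raises the barrier, counted from the reactant at its lowest located minimum, by 5.6 kcal/mol, both in electronic energy in the gas phase.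

What are the barriers themselves? At the geometry's own level the computed value is a barrier of 25.9 kcal/mol in electronic energy above the reactant at its lowest located minimum at B3LYP-D3(BJ)/def2-SVP in the gas phase. Next stands a barrier of 30.3 kcal/mol in electronic energy above the reactant at its lowest located minimum at B3LYP/def2-SVP//B3LYP-D3(BJ)/def2-SVP in the gas phase. The third entry is a barrier of 23.8 kcal/mol in electronic energy above the reactant at its lowest located minimum at B3LYP-D3(BJ)/def2-TZVP//B3LYP-D3(BJ)/def2-SVP in the gas phase. Then comes a barrier of 27.9 kcal/mol in electronic energy above the reactant at its lowest located minimum at PBE0-D3(BJ)/def2-TZVP//B3LYP-D3(BJ)/def2-SVP in the gas phase. After it comes a barrier of 31.4 kcal/mol in electronic energy above the reactant at its lowest located minimum at ωB97X-D/def2-TZVP//B3LYP-D3(BJ)/def2-SVP in the gas phase. The series closes with a barrier of 31.4 kcal/mol in electronic energy above the reactant at its lowest located minimum at M06-2X/6-311+G(d,p)//B3LYP-D3(BJ)/def2-SVP in the gas phase.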